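We put the step on the board: `n1n(C[CH:9]=[CH2:3])c2c(c(SCc3ccccc3)ncn2)c1.C1CCCC([C:2]#[N+:5][O-:7])C1>>c1(ncnc2c1cnn2C[C@@H:9]1[CH2:3][C:2](C2CCCCC2)=[N:5][O:7]1)SCc1ccccc1`. The forecaster was shown the structures, the changing bonds, the method and the questions, and no number. To the forecaster both new bonds should form in one step. In kind, the step is a cycloaddition of a nitrile oxide to a terminal alkene.

Let us read the drawing slowly. C3 is the methylene end of the alkene and C9 is its inner carbon. C2 and O7 are the two ends of the nitrile oxide, with N5 between them, and the cyclohexyl ring stands on C2. In the product C3-C2 and C9-O7 are new bonds.

Now we follow the thinking on the barrier. The forecaster argued that the methylene spacer would isolate the alkene from the fused ring system. It judged that the alkene should behave much like a simple allyl-type olefin. The forecaster reasoned that the cyclohexyl group should have little effect on the barrier. It thought the main costs would be bending the linear nitrile oxide and distorting the alkene. The forecaster assumed that early orbital overlap would offset those costs. It reasoned that dispersion attraction from the large fused ring system should lower the barrier slightly. The forecaster inferred a figure for the barrier from simple alkyl nitrile oxides and unactivated alkenes.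

Then come the two new bonds. The forecaster reasoned that C3-C2 should form more readily because C3 would be accessible and C2 would have strong orbital density. It thought C9 would be harder to reach and the approach of O7 looser, so C9-O7 should be the longer of the two. The forecaster guessed a length for each of them.

Now we turn to the calculation. Both geometries and energies were taken from OrbMol v2, which is a neural network potential. The potential was fitted to ωB97M-V/def2-TZVPD. A small network trained on like steps at the potential's target DFT level corrected both geometries and energies. Numbers mean gas-phase electronic energy, measured from the separated molecules.

How high is the climb? The calculation arrives at an 8.0 kcal/mol barrier. The blind guess of 11.0 kcal/mol for the barrier lay 3.0 kcal/mol too high. The step as a whole comes with a reaction energy of -53.1 kcal/mol between the isolated, relaxed molecules of the two sides. The barrier comes from one initial conformer.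

Next we look at the bonds. The charges and the Wiberg bond orders are those of GFN2-xTB. The two new bonds come to a bond order of 0.28 for C3-C2 at the saddle and a bond order of 0.20 for C9-O7. Within the two molecules we have a bond order of 1.68 for C3-C9, a bond order of 2.11 for C2-N5 and a bond order of 1.36 for N5-O7. What about the charge on the two partners? The substrate has given up electron density at the transition state, and the cyclohexyl nitrile oxide has taken up electron density at the transition state.

For scale, we write down C3-C2 measuring 1.51 Å in the path's last minimum and C9-O7 measuring 1.44 Å at the product end. Now we come to the lengths that were guessed. The computed structure shows C3-C2 at 2.14 Å at the saddle. The guess of 2.23 Å for C3-C2 proved 0.09 Å too long. For the new bond to oxygen, the calculation returns C9-O7 measuring 2.26 Å at the saddle. The forecast of 2.45 Å for C9-O7 proved 0.19 Å too long.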